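Five atoms make up the ring at the saddle point of `CS(=O)(=O)[N:5]=[N+:8]=[N-:7].CC(=O)N[CH:3]=[CH2:2]>>CC(=O)N[C@H:3]1[N:7]=[N:8][N:5](S(C)(=O)=O)[CH2:2]1`: N5, N8, N7, C3 and C2. The step drawn here, read from left to right, is a 1,3-dipolar cycloaddition of an azide to an alkene.

Reading the azide from the sulfonyl end: N5 carries the methylsulfonyl group, N8 stands in the middle with the formal positive charge, and N7 is the terminal nitrogen with the formal negative charge. On the alkene, C3 carries the acetamide nitrogen and C2 is the methylene end. Two bonds form, N5-C2 and N7-C3. C2-C3 drops to a single bond. N5-N8 drops to a single bond as well. The product is a five-membered ring with the sulfonyl group on N5 and the acetamide nitrogen on C3.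

The drawing names the bonds; it carries no energy. How high is the saddle point above the two separated molecules? How much energy lies between the two sides? And how far do those two numbers differ from one level of theory to the next?

The saddle point and the minima on both sides were optimised at B3LYP-D3(BJ)/def2-SVP, and every other level in these notes is a single point on those structures. What follows is electronic energy at B3LYP-D3(BJ)/def2-SVP in the gas phase, with each barrier counted from the separated molecules, wherever nothing else is named. For the step as drawn, the calculation finds a barrier that comes to 13.0 kcal/mol above the separated molecules, in electronic energy at B3LYP-D3(BJ)/def2-SVP in the gas phase. The two sides come with a reaction energy of -26.9 kcal/mol between the separate, relaxed molecules of the two sides, in electronic energy at B3LYP-D3(BJ)/def2-SVP in the gas phase.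

Now the other levels, one at a time. Start with B3LYP/def2-SVP, the geometry's own level with the dispersion term left out. The saddle point now comes with a barrier that comes to 21.7 kcal/mol above the separated molecules, in electronic energy at B3LYP/def2-SVP//B3LYP-D3(BJ)/def2-SVP in the gas phase. For the two sides the calculation has a reaction energy of -18.3 kcal/mol between the separate, relaxed molecules of the two sides, in electronic energy at B3LYP/def2-SVP//B3LYP-D3(BJ)/def2-SVP in the gas phase. In electronic energy in the gas phase, the change from B3LYP-D3(BJ)/def2-SVP to B3LYP/def2-SVP//B3LYP-D3(BJ)/def2-SVP raises the barrier, counted from the separated molecules, by 8.7 kcal/mol.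

Then a change of basis set alone, to B3LYP-D3(BJ)/def2-TZVP. The step carries a barrier that comes to 17.9 kcal/mol above the separated molecules, in electronic energy at B3LYP-D3(BJ)/def2-TZVP//B3LYP-D3(BJ)/def2-SVP in the gas phase. Beside it stands a reaction energy of -19.3 kcal/mol between the separate, relaxed molecules of the two sides, in electronic energy at B3LYP-D3(BJ)/def2-TZVP//B3LYP-D3(BJ)/def2-SVP in the gas phase. In electronic energy in the gas phase, the change from B3LYP-D3(BJ)/def2-SVP to B3LYP-D3(BJ)/def2-TZVP//B3LYP-D3(BJ)/def2-SVP raises the barrier, counted from the separated molecules, by 4.9 kcal/mol.

Next, another functional on the same basis set: PBE0-D3(BJ)/def2-SVP. Here the saddle point has a barrier that comes to 13.7 kcal/mol above the separated molecules, in electronic energy at PBE0-D3(BJ)/def2-SVP//B3LYP-D3(BJ)/def2-SVP in the gas phase. The two sides have a reaction energy of -34.1 kcal/mol between the separate, relaxed molecules of the two sides, in electronic energy at PBE0-D3(BJ)/def2-SVP//B3LYP-D3(BJ)/def2-SVP in the gas phase. In electronic energy in the gas phase, the change from B3LYP-D3(BJ)/def2-SVP to PBE0-D3(BJ)/def2-SVP//B3LYP-D3(BJ)/def2-SVP moves the barrier, counted from the separated molecules, by 0.7 kcal/mol: the two values count as about the same.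

M06-2X/6-31G(d) brings another functional and another basis set at once. This single point has a barrier that comes to 18.3 kcal/mol above the separated molecules, in electronic energy at M06-2X/6-31G(d)//B3LYP-D3(BJ)/def2-SVP in the gas phase. For the two sides it has a reaction energy of -33.9 kcal/mol between the separate, relaxed molecules of the two sides, in electronic energy at M06-2X/6-31G(d)//B3LYP-D3(BJ)/def2-SVP in the gas phase. In electronic energy in the gas phase, the change from B3LYP-D3(BJ)/def2-SVP to M06-2X/6-31G(d)//B3LYP-D3(BJ)/def2-SVP raises the barrier, counted from the separated molecules, by 5.3 kcal/mol.

Last on my list, the step comes out with a barrier that comes to 21.3 kcal/mol above the separated molecules, in electronic energy at ωB97M-V/def2-TZVP//B3LYP-D3(BJ)/def2-SVP in the gas phase. The two sides stand at a reaction energy of -29.1 kcal/mol between the separate, relaxed molecules of the two sides, in electronic energy at ωB97M-V/def2-TZVP//B3LYP-D3(BJ)/def2-SVP in the gas phase. In electronic energy in the gas phase, the change from B3LYP-D3(BJ)/def2-SVP to ωB97M-V/def2-TZVP//B3LYP-D3(BJ)/def2-SVP raises the barrier, counted from the separated molecules, by 8.3 kcal/mol.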